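`Fc1c(F)c(F)c([C@@H:6]2[CH:9]=[CH:3][CH:4]=[CH:8]2)c(F)c1F`

Across twelve hydrogen shifts in a substituted five-membered carbon ring, which quantity changes from member to member along with the barrier?

The position that varies is the group on C6, and twelve groups are tried there: pentafluorophenyl, 4-pyridyl, 2-chlorophenyl, carbamoyl, methoxycarbonylamino, oxazol-2-yl, 4-acetylphenyl, acetamido, 3,5-difluorophenyl, benzyl, (methoxycarbonyl)methyl and acetoxy. Each reactant holds a five-membered carbon ring as drawn. Its atoms run C6, C9, C3, C4, C8 and back to C6, with double bonds between C9 and C3 and between C4 and C8, and with C6 carrying H6 and the group. The pentafluorophenyl member shows the whole change: `Fc1c(F)c(F)c([C@@H:6]2[CH:9]=[CH:3][CH:4]=[CH:8]2)c(F)c1F>>Fc1c(F)c(F)c([C:6]2=[CH:9][CH:3]=[CH:4][CH2:8]2)c(F)c1F`.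

The same bonds change in every member. H6-C8 forms and H6-C6 breaks in the same step, and H6 passes from C6 to C8, its neighbour in the ring. C6-C9 rises to a double bond and C3-C4 rises to a double bond. C9-C3 drops to a single bond and C4-C8 drops to a single bond. C8 ends as a ring carbon with two hydrogens, and C6 ends as a double-bonded ring carbon that still bears its group.

The group takes no part in these bond changes and stays on C6 from reactant to product. Its attached atom is bonded to C6, the carbon that gives up H6, and stands two bonds from C8, the carbon that takes H6 up.

Read by that attached atom, the members fall into four sets. Six put a ring carbon on C6. Five of these rings are six-membered: pentafluorophenyl `Fc1c(F)c(F)c(C2C=CC=C2)c(F)c1F`, 2-chlorophenyl `Clc1ccccc1C1C=CC=C1`, 3,5-difluorophenyl `Fc1cc(F)cc(C2C=CC=C2)c1` and 4-acetylphenyl `CC(=O)c1ccc(C2C=CC=C2)cc1` have all-carbon rings, and 4-pyridyl `C1=CC(c2ccncc2)C=C1` has a ring nitrogen opposite the point of attachment. The sixth, oxazol-2-yl `C1=CC(c2ncco2)C=C1`, has a five-membered ring of its own, attached through the carbon that lies between its oxygen and its nitrogen.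

Three put a carbon outside any ring on C6: a carbonyl carbon in carbamoyl `NC(=O)[CH:6]1[CH:9]=[CH:3][CH:4]=[CH:8]1`, and a methylene carbon in benzyl `[CH:3]1=[CH:9][CH:6](Cc2ccccc2)[CH:8]=[CH:4]1` and in (methoxycarbonyl)methyl `COC(=O)C[CH:6]1[CH:9]=[CH:3][CH:4]=[CH:8]1`. Two put nitrogen on C6, namely acetamido `CC(=O)NC1C=CC=C1` and methoxycarbonylamino `COC(=O)NC1C=CC=C1`. One, acetoxy `CC(=O)OC1C=CC=C1`, puts oxygen there.

A second reading of the same drawings goes by the carbonyl group. In carbamoyl its carbon is bonded directly to C6. In (methoxycarbonyl)methyl, acetamido, methoxycarbonylamino and acetoxy, one atom stands between that carbon and C6. In 4-acetylphenyl the carbonyl group sits across a six-membered ring from C6.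

The varied atom touches C6, and C6 is where the next question lies. For the quantities at this position, by bond order is meant the Wiberg bond order in the IAO basis, by charge the IAO charge, at B3LYP-D3(BJ)/def2-SVP. What charge does C6 carry in each reactant, with H6 still in place? Among the three groups named at the start, the reactants carry C6 with a charge of -0.12 e at the reactant end of the path for the pentafluorophenyl member, C6 with a charge of -0.12 e at the reactant end of the path for the 4-pyridyl member and C6 with a charge of -0.12 e at the reactant end of the path for the 2-chlorophenyl member. The next three give C6 with a charge of -0.17 e at the reactant end of the path for the carbamoyl member, C6 with a charge of -0.01 e at the reactant end of the path for the methoxycarbonylamino member and C6 with a charge of -0.13 e at the reactant end of the path for the oxazol-2-yl member. Further on come C6 with a charge of -0.12 e at the reactant end of the path for the 4-acetylphenyl member, C6 with a charge of -0.02 e at the reactant end of the path for the acetamido member and C6 with a charge of -0.11 e at the reactant end of the path for the 3,5-difluorophenyl member. The remaining three bring C6 with a charge of -0.10 e at the reactant end of the path for the benzyl member, C6 with a charge of -0.10 e at the reactant end of the path for the (methoxycarbonyl)methyl member and C6 with a charge of 0.08 e at the reactant end of the path for the acetoxy member.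

Now the energies enter. Barriers are counted from the minimum at the reactant end of the path; unless something else is named they are given in electronic energy, in the gas phase, at ωB97M-V/def2-TZVP//B3LYP-D3(BJ)/def2-SVP. Does the barrier go along with the charge on C6? Across the series the barrier in electronic energy above the minimum at the reactant end of the path at ωB97M-V/def2-TZVP//B3LYP-D3(BJ)/def2-SVP in the gas phase goes up as the charge on C6 at the reactant end of the path goes up. Drawn through these points, a line through the 12 members gives the barrier in electronic energy above the minimum at the reactant end of the path at ωB97M-V/def2-TZVP//B3LYP-D3(BJ)/def2-SVP in the gas phase a slope of 13.6 kcal/mol per e against the charge on C6 at the reactant end of the path, with r squared 0.76 and a scatter of 0.5 kcal/mol.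

How does such a line do on a member kept out of its fit? Acetoxy, the one group that puts oxygen on C6, serves as the test. A line against the charge on C6 at the reactant end of the path that was fitted without the acetoxy member puts the barrier in electronic energy above the minimum at the reactant end of the path at ωB97M-V/def2-TZVP//B3LYP-D3(BJ)/def2-SVP in the gas phase of that member at 26.8 kcal/mol, which came out 0.1 kcal/mol too low.

The barriers themselves come next, in pairs. For two members with six-membered rings on C6, the barrier in electronic energy above the minimum at the reactant end of the path at ωB97M-V/def2-TZVP//B3LYP-D3(BJ)/def2-SVP in the gas phase for the pentafluorophenyl member, 25.0 kcal/mol, and that for the 4-pyridyl member, 24.0 kcal/mol, are about the same. Setting a ring carbon beside a carbonyl carbon on C6, the calculation finds that the barrier in electronic energy above the minimum at the reactant end of the path at ωB97M-V/def2-TZVP//B3LYP-D3(BJ)/def2-SVP in the gas phase for the 2-chlorophenyl member, 24.3 kcal/mol, and that for the carbamoyl member, 23.5 kcal/mol, are about the same. For a nitrogen on C6 against the ring carbon between oxygen and nitrogen, the barrier in electronic energy above the minimum at the reactant end of the path at ωB97M-V/def2-TZVP//B3LYP-D3(BJ)/def2-SVP in the gas phase for the oxazol-2-yl member, 22.8 kcal/mol, is lower than that for the methoxycarbonylamino member, 25.5 kcal/mol. The 4-acetylphenyl and acetamido groups both contain an acetyl unit, and for them the barrier in electronic energy above the minimum at the reactant end of the path at ωB97M-V/def2-TZVP//B3LYP-D3(BJ)/def2-SVP in the gas phase for the 4-acetylphenyl member, 24.1 kcal/mol, is lower than that for the acetamido member, 25.2 kcal/mol. A ring carbon and a methylene carbon on C6 stand side by side in the next pair, where the barrier in electronic energy above the minimum at the reactant end of the path at ωB97M-V/def2-TZVP//B3LYP-D3(BJ)/def2-SVP in the gas phase for the 3,5-difluorophenyl member, 24.2 kcal/mol, and that for the benzyl member, 25.0 kcal/mol, are about the same. The (methoxycarbonyl)methyl and acetoxy groups both contain an ester unit, and for this pair the barrier in electronic energy above the minimum at the reactant end of the path at ωB97M-V/def2-TZVP//B3LYP-D3(BJ)/def2-SVP in the gas phase for the (methoxycarbonyl)methyl member, 24.9 kcal/mol, is lower than that for the acetoxy member, 26.9 kcal/mol. All twelve members together span a range of 4.1 kcal/mol between the lowest and the highest value of the barrier in electronic energy above the minimum at the reactant end of the path at ωB97M-V/def2-TZVP//B3LYP-D3(BJ)/def2-SVP in the gas phase in the series.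

What of the saddle point, where H6 stands between C6 and C8? In the optimised structures, the transition state is central in all twelve members. How do H6-C6 and H6-C8 stand against each other? At the transition state of the acetamido member, H6-C6 and H6-C8 are about equally far along, and at the transition state of the benzyl member, H6-C6 and H6-C8 are about equally far along. How far have the two bonds come in these two members? On average the two forming and breaking bonds stand at 46% of their change in bond order at the transition state of the acetamido member, and on average the two forming and breaking bonds stand at 49% of their change in bond order at the transition state of the benzyl member.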